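Let us put the step on the board: `Br/[CH:7]=[CH:4]/[CH:5]=[CH2:6].C[C:1](C=O)=[CH2:2]>>C[C@:1]1(C=O)[C@@H:7](Br)[CH:4]=[CH:5][CH2:6][CH2:2]1`. The bonds to make are C6-C2 and C7-C1, and the labels on the two sides tell us what else changes. C6-C5 drops to a single bond, C4-C7 drops to a single bond, C2-C1 drops to a single bond, and C5-C4 rises to a double bond. C7 carries the bromine, C1 carries the methyl and formyl groups, and the drawn product holds a ring of six carbons. As drawn, from left to right, this step is a Diels-Alder reaction.

At the saddle point between these two sides, the reacting atoms form a ring of six atoms, and its shape is endo and s-cis, with formyl as the reference group. We have this saddle point and the minima on both sides optimised at B3LYP-D3(BJ)/def2-SVP, and every other level we use is a single point on those geometries. Three questions stand open. How high is the barrier at the level of the geometries? What does the reaction energy come to there? And what does each single point give for these two numbers?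

Here the level is B3LYP-D3(BJ)/def2-SVP in the gas phase, energies are told in electronic energy and a barrier is measured from the separated molecules, save where something else is named. For the height of the saddle point, the calculation gives a 10.6 kcal/mol barrier above the separated molecules, in electronic energy at B3LYP-D3(BJ)/def2-SVP in the gas phase. Between the two ends of the step we find a reaction energy of -42.9 kcal/mol between the separate, relaxed molecules of the two sides, in electronic energy at B3LYP-D3(BJ)/def2-SVP in the gas phase.

Now we turn to the single points, and we write M06-2X/6-31G(d) on the board next. For the saddle point, it returns a 13.8 kcal/mol barrier above the separated molecules, in electronic energy at M06-2X/6-31G(d)//B3LYP-D3(BJ)/def2-SVP in the gas phase. For the two ends of the step, we read a reaction energy of -48.6 kcal/mol between the separate, relaxed molecules of the two sides, in electronic energy at M06-2X/6-31G(d)//B3LYP-D3(BJ)/def2-SVP in the gas phase. In electronic energy in the gas phase, the change from B3LYP-D3(BJ)/def2-SVP to M06-2X/6-31G(d)//B3LYP-D3(BJ)/def2-SVP raises the barrier, counted from the separated molecules, by 3.2 kcal/mol.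

Then we take ωB97X-D/def2-SVP on the same structures. Its single point on the saddle point comes out as a 14.8 kcal/mol barrier above the separated molecules, in electronic energy at ωB97X-D/def2-SVP//B3LYP-D3(BJ)/def2-SVP in the gas phase. The two ends of the step stand at a reaction energy of -49.4 kcal/mol between the separate, relaxed molecules of the two sides, in electronic energy at ωB97X-D/def2-SVP//B3LYP-D3(BJ)/def2-SVP in the gas phase. In electronic energy in the gas phase, the change from B3LYP-D3(BJ)/def2-SVP to ωB97X-D/def2-SVP//B3LYP-D3(BJ)/def2-SVP raises the barrier, counted from the separated molecules, by 4.2 kcal/mol.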